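The bonds at issue in `CCC[C@:7]12[CH:9]=[CH:3][C@H:8]([CH2:11][CH2:10]1)[C:1](C#N)=[C:4]2C#N>>CCC[c:7]1[cH:9][cH:3][cH:8][c:1](C#N)[c:4]1C#N.[CH2:11]=[CH2:10]` are C7-C10 and C8-C11, which break; no bond forms between atoms that stand apart in the reactant. As drawn, from left to right, this step is a retro-Diels-Alder loss of an alkene from a bicyclooctadiene to an arene. The reactant `CCC[C@:7]12[CH:9]=[CH:3][C@H:8]([CH2:11][CH2:10]1)[C:1](C#N)=[C:4]2C#N` is a bicyclic molecule with C7 and C8 as its two bridgeheads. Three bridges of two carbons each join these atoms: C9 and C3, linked by a double bond; C4 and C1, also linked by a double bond; and C10 and C11, two methylene groups linked by a single bond. Traced from C7, the three routes to C8 run through C9 and C3, through C4 and C1, and through C10 and C11.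

The substituents are spread unevenly over this frame. C7 carries a propyl group and C8 carries one hydrogen, so the two breaking bonds start from differently substituted bridgeheads: C7-C10 from the carbon with the propyl group, C8-C11 from the carbon with the hydrogen. C4 and C1 each carry a cyano group; C4 stands next to C7, and C1 stands next to C8. C9 and C3 each carry one hydrogen, and C10 and C11 carry hydrogens alone.

With C7-C10 and C8-C11 gone, the methylene bridge leaves the frame as a molecule of its own: C11-C10 rises to a double bond, giving ethene, `C=C`. The other six carbons stay in one ring, in the sequence C7, C9, C3, C8, C1, C4, and this ring is the arene `CCC[c:7]1[cH:9][cH:3][cH:8][c:1](C#N)[c:4]1C#N`. Within it, C7-C9, C7-C4, C3-C8 and C8-C1, drawn as single bonds in the reactant, gain double-bond character, while C9-C3 and C1-C4, drawn as double bonds there, drop in order. The propyl group and the two cyano groups stay on their carbons throughout. In the arene they stand on three neighbouring ring atoms, the propyl group on C7 and the cyano groups on C4 and C1, and the remaining ring atoms C9, C3 and C8 each hold one hydrogen.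

At B3LYP-D3(BJ)/def2-SVP in the gas phase: electronic energies, counted from the minimum at the reactant end of the path; a bond's progress is the share made of its change in Wiberg bond order between the path's two ends. The barrier comes to 28.1 kcal/mol, the reaction energy to -3.8 kcal/mol. The saddle point has C7-C10 at 2.13 Å (bond order 0.45) and C8-C11 at 2.08 Å (bond order 0.48). On the mean the two breaking bonds have come 51% of their way at the saddle point; the 43 steps of its class computed alike show a median of 50%, eight of ten between 49% and 50%: this step lies at the upper edge of that span, within a point of its end. Halved at the median of their reaction energies, -10.3 kcal/mol, these steps show a median of 49% at the saddle points of the more downhill half and of 50% in the other half: within a point of each other: in this class the two halves do not part; this step is of the less downhill half. Beside two other classes computed alike, from the most downhill on, each with its median reaction energy and the median of how far the bonds have come at its saddle points: 65 steps of the kind a loss of carbon dioxide from a dioxazolone to an isocyanate (the Lossen type): -46.0 kcal/mol, 45%; this step's own class, 43 steps: -10.3 kcal/mol, 50%; 46 steps of the kind a 1,3-shift of a silyl group from nitrogen to oxygen: +9.2 kcal/mol, 51%. Eight of ten or more of the steps of this step's class keep within one point of its median; allow for as much on a next step of the class.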